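What can be trusted before any calculation? The drawing, so start there: `CC[C:1](C(=O)OC)=[N+:3]=[N-:4].c1coc([C:9]#[CH:6])n1>>CC[C@:1]1(C(=O)OC)[N:3]=[N:4][C:9](c2ncco2)=[CH:6]1`. C1 carries an ethyl group and an ester group, and it is the carbon end of the diazo unit, with N3 in the middle and N4 at the far end. C9 carries an oxazole ring, while C6 is the terminal alkyne carbon and bears a hydrogen. The step drawn here, read from left to right, is a 1,3-dipolar cycloaddition of a diazo compound to an alkyne. Partner A is `CC[C:1](=[N+:3]=[N-:4])C(=O)OC`, which bears C1, N3 and N4, and partner B is `[CH:6]#[C:9]c1ncco1`, which bears C6 and C9.

What has to change? C1-C6 forms and N4-C9 forms. C1-N3 drops to a single bond, and C6-C9 goes from triple to double. The product holds a five-membered ring, and C1 ends up quaternary.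

The drawing alone gives no distances and no energies, so all that can be had at this stage is an expectation. The forecaster reasoned that the ester on C1 would make the dipole less nucleophilic, and that the electronic match with the alkyne would be moderate. It expected the quaternary centre forming at C1 to add to the barrier. The forecaster reasoned that C1-C6 would be further along than N4-C9, because the dipole should be nucleophilic at carbon and C6 should be the more accessible alkyne carbon. It expected the N4-C9 contact to stay the longer one, with N4 the weaker terminus and C9 shielded by the oxazole. The forecaster guessed a length for each forming bond and a height for the barrier.

Now to test all this. Is there one saddle point between the two sides, or several? The path has a single stage, and the saddle point has a single imaginary frequency of 447i cm-1.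

How long are the forming bonds there? The optimised structure has C1-C6 at 2.14 Å and N4-C9 at 2.37 Å at the transition state. The forecast of 2.20 Å for C1-C6 is 0.06 Å longer than the calculated value and counts as a hit. The forecast of 2.52 Å for N4-C9 is 0.15 Å longer than the calculated value and counts as a hit. For scale, the path ends with a C1-C6 distance of 1.49 Å at the product end of the path and an N4-C9 distance of 1.43 Å.

Distance is one measure, but how far has each bond come? That takes bond orders, and by bond order is meant the Wiberg bond order in the IAO basis, by charge the IAO charge, at B3LYP-D3(BJ)/def2-SVP. The saddle point has a bond order of 0.34 for C1-C6 at the transition state and a bond order of 0.23 for N4-C9. C1-C6 has made 34% of its change in bond order, and N4-C9 has made 21% of its change in bond order. Along the path N4-C9 lags behind C1-C6. The blind forecast that C1-C6 would be further along than N4-C9 at the transition state has the numbers leaning in its favour: they put C1-C6 ahead, though not by enough on every measure for a firm call.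

Where between the two ends does this structure stand? On average the two forming bonds stand at 28% of their change in bond order at the transition state, and the transition state is early.

Which way does charge move between the partners? Partner A has given up 0.14 e of charge at the transition state, and partner B has taken up 0.14 e of charge at the transition state.

Only now can the height be asked for. For the energies, here the level is B3LYP-D3(BJ)/def2-TZVP//B3LYP-D3(BJ)/def2-SVP in the gas phase, energies are told in electronic energy and a barrier is measured from the separated molecules, save where something else is named. The climb comes out as a 14.5 kcal/mol barrier at B3LYP-D3(BJ)/def2-TZVP//B3LYP-D3(BJ)/def2-SVP in the gas phase, in electronic energy, above the separated molecules. The blind forecast of 16.5 kcal/mol for the barrier in electronic energy above the separated molecules at B3LYP-D3(BJ)/def2-TZVP//B3LYP-D3(BJ)/def2-SVP in the gas phase lies 2.0 kcal/mol over the calculated value and counts as a hit.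

What does it cost to bend each partner into shape, and what comes back? The 19.1 kcal/mol of electronic energy to distort partner A, the 9.4 kcal/mol of electronic energy to distort partner B and the electronic interaction energy of -16.7 kcal/mol between them add up to the barrier of 11.8 kcal/mol in electronic energy above the separated molecules at B3LYP-D3(BJ)/def2-SVP in the gas phase.

And where does the step end? The path closes with a reaction energy of -41.8 kcal/mol at B3LYP-D3(BJ)/def2-TZVP//B3LYP-D3(BJ)/def2-SVP in the gas phase, in electronic energy, between the separate, relaxed molecules of the two sides. With the geometries unchanged, a better level, ωB97M-V/def2-TZVP, gives this step a reaction energy of -51.3 kcal/mol.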